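`C[CH:9](C)[CH:8]=O.CC(C)(N)[NH2:7]`

Which bonds have to be made and broken between N7, H7, C8 and C9 in `C[CH:9](C)[CH:8]=O.CC(C)(N)[NH2:7]>>CC(C)(N)[NH:7][CH:8]=O.C[CH2:9]C`? The bonds that change in this step: a carbon-hydrogen bond forms, a carbon-nitrogen bond forms, a carbon-carbon bond breaks and a hydrogen-nitrogen bond breaks; the members of its class, steps that start from two molecules, drawn from a public data set and recomputed here, share this pattern. For the class it counts which bonds change and which of them share an atom, nothing else in the molecules; no member has more than 10 non-hydrogen atoms.

What are the two molecules that meet? The aldehyde `C[CH:9](C)[CH:8]=O` is isobutyraldehyde. The diamine `CC(C)(N)[NH2:7]` is built on one carbon that bears two methyl groups and two amino groups, and the label N7 marks the nitrogen of one of these amino groups.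

What sits at the reacting atoms? C8 is the aldehyde carbon: it carries a double-bonded oxygen, one hydrogen and C9. C9 carries two methyl groups, one hydrogen and C8. N7 carries two hydrogens, one of them H7, and a carbon that bears two methyl groups and the second amino group.

Which atoms exchange partners? N7-H7 breaks and H7-C9 forms, which hands H7 from nitrogen to carbon. C9-C8 breaks and N7-C8 forms, which hands C8, with its oxygen and its hydrogen, from C9 to N7. At the saddle point the reacting atoms N7, H7, C9 and C8 form a ring of four atoms.

What is new in the products? The first product, `CC(C)(N)[NH:7][CH:8]=O`, is a formamide: N7-C8 is its new bond, N7 now bears C8 in place of H7, and C8 bears N7 in place of C9. The second product, `C[CH2:9]C`, is propane, and its C9 bears the former H7 in place of C8.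

Both barriers count from the separated molecules, at B3LYP-D3(BJ)/def2-SVP in the gas phase, with geometries and harmonic frequencies of that level; in this class two molecules meet at the saddle point. At absolute zero the vibrations still hold energy, the zero-point energy; its change up to the saddle point corrects the electronic barrier. This step's barrier: 57.8 kcal/mol in electronic energy, 55.9 kcal/mol with zero-point energy; the correction is -1.9 kcal/mol. 88 steps counted for the class: a median correction of -1.9 kcal/mol, four in five between -2.9 kcal/mol and -0.5 kcal/mol; this step's correction lies inside that range. On a further step of the class take 1.9 kcal/mol off the electronic barrier and keep a margin of 1.4 kcal/mol: that held in at least four of five counted steps. Checked on this step itself: 55.9 kcal/mol from the rule, 55.9 kcal/mol from the calculation, a distance of 0.0 kcal/mol, inside the margin. This step's electronic barrier is better taken from ωB97M-V/def2-TZVP, which on the same geometries gives 65.8 kcal/mol.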